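`C[C:2](C)=[N+:8]=[N-:3].c1coc(C[C:1]#[CH:7])n1`

The bonds to be made are C2-C1 and N3-C7, both read from the reaction as drawn: `C[C:2](C)=[N+:8]=[N-:3].c1coc(C[C:1]#[CH:7])n1>>C[C:2]1(C)[N:8]=[N:3][CH:7]=[C:1]1Cc1ncco1`. The step drawn here, read from left to right, is a 1,3-dipolar cycloaddition of a diazo compound to an alkyne. The diazo compound `C[C:2](C)=[N+:8]=[N-:3]` has two methyl groups on C2 and a double bond from C2 to N8. N8 bears a formal positive charge and is double-bonded to N3, which bears a formal negative charge. The alkyne `[CH:7]#[C:1]Cc1ncco1` has a triple bond between C1 and C7. C7 is the terminal carbon and carries one hydrogen, while C1 carries a methylene group. The other bond of that methylene group runs to the ring carbon lying between oxygen and nitrogen in an oxazole ring. The product `C[C:2]1(C)[N:8]=[N:3][CH:7]=[C:1]1Cc1ncco1` contains a five-membered ring made up of C2, N8, N3, C7 and C1. The new bond C2-C1 joins the dimethyl-substituted carbon to the alkyne carbon bearing the methylene group, and the new bond N3-C7 closes the ring at the terminal carbon. C2-N8 drops to a single bond, and C1-C7 drops to a double bond. No bond is lost outright. In the product, a double bond joins N8 and N3, and neither nitrogen bears a formal charge. Both levels are run on one set of geometries, from B3LYP-D3(BJ)/def2-SVP; reaction energies are differences between the separate, relaxed molecules of the two sides; the energies are electronic, in the gas phase. This step's reaction energy is -49.7 kcal/mol at B3LYP/def2-SVP and -59.2 kcal/mol at B3LYP-D3(BJ)/def2-SVP, a shift of -9.5 kcal/mol. Within the class, over 479 counted steps, shifts run from -9.5 kcal/mol to -5.5 kcal/mol in eight cases of ten, with a median of -7.3 kcal/mol; this step, one of those counted, lies at the lower end of that span. Given a further step of the class, the estimate of the reaction energy at B3LYP-D3(BJ)/def2-SVP is the value at B3LYP/def2-SVP less 7.3 kcal/mol; the margin is 2.2 kcal/mol (how far the span above reaches from its median); that margin is on the change of level alone. For this step the rule yields -49.7 kcal/mol less 7.3 kcal/mol, that is -57.0 kcal/mol, where B3LYP-D3(BJ)/def2-SVP gives -59.2 kcal/mol; the difference, 2.2 kcal/mol, is inside the margin.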